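In `CCC[C@:10]12[CH:3]=[CH:8][C@H:5]([CH2:1][CH2:2]1)[C:6](C#N)=[C:11]2C#N>>CCC[c:10]1[cH:3][cH:8][cH:5][c:6](C#N)[c:11]1C#N.[CH2:1]=[CH2:2]` the reactant carries a propyl group on the bridgehead C10 and a single hydrogen on the bridgehead C5, and a cyano group on each of C11 and C6, the alkene carbons next to those two bridgeheads.

As drawn, from left to right, this step is a retro-Diels-Alder loss of an alkene from a bicyclooctadiene to an arene.

What links the two bridgeheads? Three bridges of two carbons each run between them. One is the unsubstituted alkene unit, with C3 bonded to C10 and C8 bonded to C5, and a hydrogen on each of these two carbons. The second is the alkene unit that holds both cyano groups, with C11 bonded to C10 and C6 bonded to C5. The third is saturated: two methylene groups, C2 bonded to C10 and C1 bonded to C5. Any two of the bridges make a six-membered ring with the bridgeheads.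

Which bonds break? Two do, C10-C2 and C5-C1, and they are the two bonds that tie the saturated bridge to the bridgeheads. No new bond between two separate atoms forms. C1 and C2 stay bonded to each other, and C1-C2 rises to a double bond.

What is new in the products? C10, C3, C8, C5, C6 and C11 now make up the ring of the arene `CCC[c:10]1[cH:3][cH:8][cH:5][c:6](C#N)[c:11]1C#N`. C10-C3, C10-C11, C8-C5 and C5-C6 gain double-bond character, and C3-C8 and C6-C11 give up double-bond character. C10 keeps its propyl group, C5 its hydrogen, and C6 and C11 their cyano groups, now on neighbouring ring carbons. C1 and C2 leave as ethene, `C=C`, each a methylene end.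

Counted from the reactant at its lowest located minimum: electronic energies, gas phase, geometries from B3LYP-D3(BJ)/def2-SVP throughout. From B3LYP/def2-SVP to B3LYP-D3(BJ)/def2-SVP this step's barrier goes from 29.0 kcal/mol to 28.1 kcal/mol: by -0.9 kcal/mol. Among the 78 steps of its class computed alike the median move is -1.0 kcal/mol; between -1.5 kcal/mol and -0.8 kcal/mol lie eight of ten: this step lies inside that span. For a next step of this class computed alike: add the class's median to the barrier at B3LYP/def2-SVP and allow for 0.5 kcal/mol: so near the sum came to the barrier at B3LYP-D3(BJ)/def2-SVP in eight of ten or more of these steps. Tried on this step: 28.0 kcal/mol expected, 28.1 kcal/mol found at B3LYP-D3(BJ)/def2-SVP: off by 0.1 kcal/mol, inside the allowance.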